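Which groups sit on the reacting atoms? The drawing holds the answer: `C[C:4]#[N+:3][C-:2](C)[CH:10]=[C:7](C)[CH3:8]>>C/[CH:4]=[N:3]/[C:2](C)=[CH:10]\[C:7](C)=[CH2:8]`. As drawn, from left to right, this step is a [1,6] shift of hydrogen from a methyl group, cis to the dipole on the far carbon of the vinyl group, to the nitrile carbon of a C-vinyl nitrile ylide, giving a 2-azatriene.

C4 carries a methyl group and a triple bond to N3, which bears the formal positive charge. C2, next to N3, bears the formal negative charge, a methyl group and C10. C10 carries one hydrogen and a double bond to C7. C7 carries two methyl groups, and one of them is C8, the source of H8.

Which bonds change? H8 passes from C8 to C4: H8-C8 breaks and H8-C4 forms. C8-C7 rises to a double bond, C7-C10 drops to a single bond, and C10-C2 rises to a double bond.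

What is the product? It is an open chain with no formal charges, in which C4 carries the former H8 and a double bond to N3.

Barriers are told in electronic energy, at B3LYP-D3(BJ)/def2-SVP; nothing was optimised in a solvent model: the gas-phase geometries are kept, and the energy in such a model is computed on them as they are; as its zero a barrier has the reactant at its lowest located minimum. This step's barrier stands at 11.2 kcal/mol in the gas phase and at 11.9 kcal/mol in a conductor-like polarizable continuum model of toluene: the change of medium shifts the barrier by +0.7 kcal/mol. In the class as counted, 166 steps, the median shift of the barrier is +0.6 kcal/mol; eight of ten lie between +0.4 kcal/mol and +0.8 kcal/mol; this step is not one of the counted; it lies within that span. For a further step that belongs to this class, add 0.6 kcal/mol to its barrier in the gas phase to estimate the one in the conductor-like model of toluene; that estimate has a margin of 0.2 kcal/mol, the span's greatest distance from the median; what the margin covers is the shift's spread among the counted steps, not a model's error. For the step at hand, 11.2 kcal/mol plus 0.6 kcal/mol gives 11.8 kcal/mol; computed in the conductor-like model of toluene, the barrier is 11.9 kcal/mol, so that 0.1 kcal/mol lies between the two, inside the margin; without the 0.6 kcal/mol of the rule the gap is 0.7 kcal/mol.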